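A sceptic starts with what the drawing commits to, and nothing else. The step as drawn: `O=[C:7]=[CH:3]/[CH:4]=[CH:5]\[CH:6]=[CH:9]/c1ccccn1>>O=[C:7]1[CH:3]=[CH:4][CH:5]=[CH:6][C@H:9]1c1ccccn1`. C7 is the ketene carbon, bonded to the oxygen and to C3. C9 stands at the other end of the chain, bonded to C6 and to a pyridine ring, which it meets at the ring carbon next to the nitrogen. The step drawn here, read from left to right, is a six-electron ring closure of a dienylketene to a cyclohexa-2,4-dienone.

One new bond is drawn: C7-C9 forms. The product's new carbocycle has six ring atoms. Along the old chain, C3-C4 rises to a double bond and C5-C6 rises to a double bond. C7-C3 drops to a single bond, C4-C5 drops to a single bond and C6-C9 drops to a single bond.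

None of this gives a height. What has to be known? How high does the saddle point stand above the reactant? Does that figure survive a change of method, or a solvent continuum? And where does the step end?

A height means nothing until its terms are fixed: barriers are counted from the reactant at its lowest located minimum; unless something else is named they are given in electronic energy, in the gas phase, at ωB97M-V/def2-TZVP//B3LYP-D3(BJ)/def2-SVP. The calculation finds a barrier in electronic energy above the reactant at its lowest located minimum at ωB97M-V/def2-TZVP//B3LYP-D3(BJ)/def2-SVP in the gas phase that comes to 19.3 kcal/mol.

Is that one figure the whole story, or do other methods on the same structures return something else? On the geometries optimised at B3LYP-D3(BJ)/def2-SVP, the saddle point's and those of the minima on both sides, the barrier in electronic energy above the reactant at its lowest located minimum in the gas phase comes to 17.6 kcal/mol at B3LYP-D3(BJ)/def2-SVP, 16.9 kcal/mol at B3LYP-D3(BJ)/6-31G(d), 20.2 kcal/mol at ωB97X-D/6-311+G(d,p) and 19.3 kcal/mol at ωB97M-V/def2-TZVP.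

Each of those figures still needs a reference, and the natural one is the method that produced the geometries. In electronic energy in the gas phase, the change from B3LYP-D3(BJ)/def2-SVP to B3LYP-D3(BJ)/6-31G(d)//B3LYP-D3(BJ)/def2-SVP moves the barrier, counted from the reactant at its lowest located minimum, by 0.7 kcal/mol, which counts as about the same. The other comparison at hand comes out differently: in electronic energy in the gas phase, the change from B3LYP-D3(BJ)/def2-SVP to ωB97X-D/6-311+G(d,p)//B3LYP-D3(BJ)/def2-SVP raises the barrier, counted from the reactant at its lowest located minimum, by 2.6 kcal/mol.

The molecule has so far been treated in isolation. What does a surrounding continuum do to the height? Going from the gas phase to a conductor-like polarizable continuum model of acetonitrile at B3LYP-D3(BJ)/def2-SVP, in electronic energy, moves the barrier, counted from the reactant at its lowest located minimum, by 0.1 kcal/mol, which counts as about the same. A second model of that solvent deserves the same question: going from the gas phase to the SMD (solvation model based on density) continuum model of acetonitrile at B3LYP-D3(BJ)/def2-SVP, in electronic energy, moves the barrier, counted from the reactant at its lowest located minimum, by 0.1 kcal/mol, which counts as about the same. The other solvent gets the same test: going from the gas phase to a conductor-like polarizable continuum model of toluene at B3LYP-D3(BJ)/def2-SVP, in electronic energy, moves the barrier, counted from the reactant at its lowest located minimum, by 0.0 kcal/mol, which counts as about the same. Its second model remains: going from the gas phase to the SMD (solvation model based on density) continuum model of toluene at B3LYP-D3(BJ)/def2-SVP, in electronic energy, moves the barrier, counted from the reactant at its lowest located minimum, by 0.0 kcal/mol, which counts as about the same.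

One question is still open: where does the path end?

The ring closure shows a -25.3 kcal/mol reaction energy in electronic energy between the minima at the two ends of the path at B3LYP-D3(BJ)/def2-SVP in the gas phase.

The step carries a -28.1 kcal/mol reaction energy in electronic energy between the minima at the two ends of the path at ωB97M-V/def2-TZVP//B3LYP-D3(BJ)/def2-SVP in the gas phase.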